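`[CoH:4]<-1(<-[C-:2]#[O+])(<-[CH:3](CCC(=O)N(C(OC(C)(C)C)=O)OC(=O)OC(C)(C)C)=[CH2:1]1)(<-[C-]#[O+])<-[C-]#[O+]`

A: The chain on C3, capped by its protected nitrogen group, comes through this step unchanged, and C2 stays on Co4.

B: A cobalt hydride alkene complex goes in and a cobalt alkyl complex comes out: `[CoH:4]<-1(<-[C-:2]#[O+])(<-[CH:3](CCC(=O)N(C(OC(C)(C)C)=O)OC(=O)OC(C)(C)C)=[CH2:1]1)(<-[C-]#[O+])<-[C-]#[O+]>>[Co:4]([CH2:1][CH2:3]CCC(N(C(=O)OC(C)(C)C)OC(OC(C)(C)C)=O)=O)(<-[C-]#[O+])(<-[C-:2]#[O+])<-[C-]#[O+]`

A: The step is a hydride shift from cobalt to the inner carbon of a bound alkene.

B: At the start Co4 holds three carbon monoxide ligands, and at the start the alkene is already lined up with the bond from Co4 to H4.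

A: On Co4, C2 starts opposite H4, and at the end it stands beside H4.

B: C3-H4 forms while Co4-H4 and Co4-C3 turn into an agostic contact. The drawing omits it, but at the end H4 and C3 are still held by Co4, an agostic contact.

A: The source of both geometries and energies is OrbMol v2, which is a neural network potential; OrbMol v2 aims to copy ωB97M-V/def2-TZVPD, and a small network taught at that level on like steps corrected geometries and energies alike.

B: All three points were treated as singlets. One arrangement of the ligands was computed.

A: The forecaster saw the drawing, the kind of step, the method and a note on the starting form, and no number. The forecaster judged the carbon monoxide ligands strongly accepting, which left the metal electron-poor and holding the alkene only moderately. It reasoned that the hydride already lay in line with the alkene, leaving little reorganisation and a very easy migration. It expected the carbonyl C2 opposite H4 to pull strongly across the metal and keep the hydride mobile. It judged that the chain on C3 sat away from the metal, altered the electronics little and added only mild crowding. It reasoned that the formally unsaturated end form recovered through a side-on contact from a carbon-hydrogen bond at C3, or perhaps a weak contact from a chain carbonyl oxygen. It expected a strong metal-carbon bond and a new carbon-hydrogen bond to outweigh the lost alkene pi bond and metal-hydride bond, giving a moderately downhill step. Because the step looked easy and downhill, it expected an early to intermediate saddle point of strong agostic character, with Co4-H4 little stretched and C3-H4 still long.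

B: Counting starts at the starting form, with gas-phase electronic energy.

A: The calculation shows an activation barrier of 2.5 kcal/mol.

B: A single starting conformer underlies the barrier.

A: On the barrier the forecaster gave 3.5 kcal/mol, which is 1.0 kcal/mol too high.

B: Counted from the start, the final form is 3.6 kcal/mol lower. That leaves 6.1 kcal/mol for the reverse step.

A: The guess for the end minus the start, -9.0 kcal/mol, turned out 5.4 kcal/mol too low. One barrier of the step, forward or back, lies near the method's error. The electronic energies hold no zero-point energy, and a hydrogen moves in this step.

B: What does the forming bond read?

A: At the saddle point C3-H4 is 1.61 Å, after the step 1.17 Å. The guess of 1.70 Å for C3-H4 at the saddle point turned out 0.09 Å too long.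

B: And the hydride on the metal?

A: Co4-H4 is 1.50 Å at the saddle, against 1.48 Å before the step and 1.74 Å after the step. For Co4-H4 in the transition structure the forecast was 1.54 Å, 0.04 Å too long.

B: Before the step Co4-C3 is 2.23 Å, at the saddle point 2.15 Å, after the step 2.23 Å. At the transition state Co4-C1 is 2.08 Å, after the step 1.97 Å.

A: C3-C1 comes to 1.40 Å at the transition state, against 1.36 Å before the step and 1.50 Å after the step. At the saddle point Co4-C2 reads 1.77 Å; it is 1.80 Å before the step and 1.78 Å after the step.

B: The angle C1-Co4-H4 is 87° at the saddle point. The angle Co4-H4-C3 measures 88° in the transition state.

A: No other reactive group of the molecule was tried. The drawing fixed which carbon ends on cobalt, and the calculation did not choose it.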